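The groups on the reacting atoms can be read straight off the drawing: `C/[C:1]([CH:7]=[CH2:6])=[CH:4]\COC/[CH:9]=[CH:2]/C(F)(F)F>>C[C:1]1=[CH:7][CH2:6][C@@H:2](C(F)(F)F)[C@@H:9]2COC[C@H:4]12`. A methyl group sits on C1 and a trifluoromethyl group sits on C2. C4 and C9 each carry one end of a tether made of a methylene, an oxygen and a methylene. C6 is a methylene end, and C7 stands between it and C1.

C6-C2 forms and C4-C9 forms. C2-C9 drops to a single bond, C6-C7 drops to a single bond and C1-C4 drops to a single bond, while C7-C1 rises to a double bond. The product as drawn holds a five-membered ring with the oxygen in it, fused to a six-membered ring of carbon atoms. The step drawn here, read from left to right, is an intramolecular Diels-Alder reaction.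

What should the structures lead one to look for? The forecaster reasoned that the methyl group on C1 would raise the nucleophilic character of C4. It reasoned that the trifluoromethyl group on C2 would make C9 the more electrophilic end of its alkene. The forecaster thought that the short tether would also hold C4 and C9 close to one another. C4-C9 was therefore expected to change before C6-C2. The forecaster pictured a path in one stage, with a single transition state and no intermediate. The forecaster expected the trifluoromethyl group to bring the barrier below that of an unactivated alkene. The transition state should be central.

Along the path the eye goes to the two bonds that form. Barriers are counted from the minimum at the reactant end of the path; unless something else is named they are given in electronic energy, in the gas phase, at B3LYP-D3(BJ)/def2-SVP, and the bond orders are of Wiberg's kind, in the IAO basis. With C6-C2 and C4-C9 in view, 4% into the stretch of the path in which the bonds change, the electronic energy at B3LYP-D3(BJ)/def2-SVP in the gas phase stands at 8.5 kcal/mol above the minimum at the reactant end of the path; C6-C2 is 2.87 Å long (bond order 0.05), C4-C9 is 2.61 Å long (0.06).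

Where does the transition state lie? The transition state lies at 47% of the stretch of the path in which the bonds change. The blind forecast that the transition state would be central does not hold: judged by how far the bond changes have come, the transition state is early.

How high is the climb to that point? The calculation puts it as a barrier in electronic energy above the minimum at the reactant end of the path at B3LYP-D3(BJ)/def2-SVP in the gas phase that comes to 15.6 kcal/mol. Beside it stands a barrier in electronic energy above the minimum at the reactant end of the path at ωB97M-V/def2-TZVP//B3LYP-D3(BJ)/def2-SVP in the gas phase that comes to 20.5 kcal/mol. On the height of the climb, the blind forecast of 22.0 kcal/mol for the barrier in electronic energy above the minimum at the reactant end of the path at B3LYP-D3(BJ)/def2-SVP in the gas phase lies 6.4 kcal/mol over the calculated value.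

What kind of path is it? The blind forecast that the path would run in one stage holds: the path runs in one stage. As to the sequence, the forecast that C4-C9 would change before C6-C2 along the path stays open: the calculation does not settle it.

Now C6-C2 and C4-C9 once more: 77% into the stretch of the path in which the bonds change, the electronic energy at B3LYP-D3(BJ)/def2-SVP in the gas phase stands at 2.4 kcal/mol below the minimum at the reactant end of the path; C6-C2 is 1.99 Å long (bond order 0.77), C4-C9 is 1.85 Å long (0.79). At 77% of that stretch the path is not yet at its end: the energy there lies 41.9 kcal/mol above the minimum at the product end of the path. The step as a whole has a reaction energy in electronic energy between the minima at the two ends of the path at B3LYP-D3(BJ)/def2-SVP in the gas phase that comes to -44.3 kcal/mol.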